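A: Start with the bonds. In `O=[C:3](O)[NH:6][CH2:4][O:1]O` the bond C3-O1 forms, while N6-C3 breaks and C4-O1 breaks. The neighbour C4-N6, drawn single in the reactant, rises to a double bond.

B: So the carbamic carbon C3 hands over its nitrogen and takes the peroxy oxygen in exchange. What leaves?

A: Two fragments: the imine `[NH:6]=[CH2:4]`, built from N6 and C4, and the peroxy acid `O=[C:3](O)[O:1]O`, which keeps C3 and O1.

B: Four atoms do all the work, then: O1, C3, N6 and C4. How are they arranged at the saddle point?

A: There the reacting atoms form a ring of four atoms. The hydroxy group on C3, the carbonyl oxygen and the outer oxygen on O1 are carried along unchanged.

B: Where do the structures come from?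

A: The saddle point and the minima on both sides of it were optimised at B3LYP-D3(BJ)/def2-SVP in the gas phase. Every other level is a single point on those structures.

B: Then my questions are these. How high is the barrier for this exchange at the geometry's own level? What does each of the other levels make of it? And what is the price of the products?

A: A convention before any energy: barriers are counted from the minimum at the reactant end of the path; unless something else is named they are given in electronic energy, in the gas phase, at B3LYP-D3(BJ)/def2-SVP. For the climb to the four-membered ring the calculation finds a barrier in electronic energy above the minimum at the reactant end of the path at B3LYP-D3(BJ)/def2-SVP in the gas phase that comes to 69.5 kcal/mol.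

B: And the same name with the dispersion term left off?

A: That single point yields a barrier in electronic energy above the minimum at the reactant end of the path at B3LYP/def2-SVP//B3LYP-D3(BJ)/def2-SVP in the gas phase that comes to 70.7 kcal/mol.

B: Next the two levels with the other basis set.

A: One of them returns a barrier in electronic energy above the minimum at the reactant end of the path at M06-2X/def2-TZVP//B3LYP-D3(BJ)/def2-SVP in the gas phase that comes to 72.8 kcal/mol. The other comes out with a barrier in electronic energy above the minimum at the reactant end of the path at ωB97M-V/def2-TZVP//B3LYP-D3(BJ)/def2-SVP in the gas phase that comes to 69.9 kcal/mol.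

B: Now the reaction energies, in the same order.

A: From reactant to the pair of fragments there is a reaction energy of 30.2 kcal/mol in electronic energy between the minima at the two ends of the path at B3LYP-D3(BJ)/def2-SVP in the gas phase. Then comes a reaction energy of 29.9 kcal/mol in electronic energy between the minima at the two ends of the path at B3LYP/def2-SVP//B3LYP-D3(BJ)/def2-SVP in the gas phase.

B: And the remaining two?

A: They give a reaction energy of 29.7 kcal/mol in electronic energy between the minima at the two ends of the path at M06-2X/def2-TZVP//B3LYP-D3(BJ)/def2-SVP in the gas phase, and a reaction energy of 28.8 kcal/mol in electronic energy between the minima at the two ends of the path at ωB97M-V/def2-TZVP//B3LYP-D3(BJ)/def2-SVP in the gas phase.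

B: Back to the barrier. How does each level stand against the geometry's own?

A: Level by level: set against B3LYP-D3(BJ)/def2-SVP, B3LYP/def2-SVP//B3LYP-D3(BJ)/def2-SVP raises the barrier, counted from the minimum at the reactant end of the path, by 1.2 kcal/mol, both in electronic energy in the gas phase.

B: Go on.

A: Set against B3LYP-D3(BJ)/def2-SVP, M06-2X/def2-TZVP//B3LYP-D3(BJ)/def2-SVP raises the barrier, counted from the minimum at the reactant end of the path, by 3.3 kcal/mol, both in electronic energy in the gas phase. Set against B3LYP-D3(BJ)/def2-SVP, ωB97M-V/def2-TZVP//B3LYP-D3(BJ)/def2-SVP moves the barrier, counted from the minimum at the reactant end of the path, by 0.4 kcal/mol, which counts as about the same, both in electronic energy in the gas phase.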